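Exam question: describe the step `C[C:3](=[CH2:8])[N-:1][N+:6]#[C:4]CC#N>>C[C:3]1=[N:1][N:6]=[C:4](CC#N)[CH2:8]1` from its structures to its energies, tracing the bonds along the path.

Answer: C4-C8 has to be made, and it is the one new bond of the step; no drawn bond breaks. C8 is the methylene end of the vinyl unit in the reactant, and C4 is the carbon at the other end of the chain, triply bonded to N6 and carrying the cyanomethyl group. C3 carries the methyl group and keeps its links to C8 and N1 in the drawing, though the kind of link changes. Read from one end to the other, the chain runs C8, C3, N1, N6, C4, so joining its two ends closes a ring. The drawn product holds a five-membered ring. In the drawing, C3-C8 drops to a single bond, N1-C3 rises to a double bond, and C4-N6 drops to a double bond. N6 stands between N1 and C4 on both sides of the drawing. The reactant carries a formal negative charge on N1 and a formal positive charge on N6; the drawn product carries no formal charge. The cyano group and the methyl group stand alike on both sides.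

As drawn, from left to right, this step is a 1,5-electrocyclisation of an N-vinyl nitrile imine.

For the energies in this answer, the level is B3LYP-D3(BJ)/def2-SVP in the gas phase and the energies are given in electronic energy, unless something else is named; a barrier is counted from the minimum at the reactant end of the path. Throughout, the bond orders are of Wiberg's kind, in the IAO basis.

The bond to watch along the path is C4-C8, joining C8 to C4. 24% of the way along the stretch of the path in which the bonds change the electronic energy at B3LYP-D3(BJ)/def2-SVP in the gas phase lies 16.5 kcal/mol above the minimum at the reactant end of the path; C4-C8 measures 2.47 Å (bond order 0.27).

Where does the transition state lie? The transition state is reached at 29% of the stretch of the path in which the bonds change. How high does it stand? The climb comes out as a barrier of 16.7 kcal/mol at B3LYP-D3(BJ)/def2-SVP in the gas phase, in electronic energy, above the minimum at the reactant end of the path. Beside it stands a barrier of 13.2 kcal/mol at ωB97M-V/def2-TZVP//B3LYP-D3(BJ)/def2-SVP in the gas phase, in electronic energy, above the minimum at the reactant end of the path.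

Is that transition state early or late? Early or late is judged here by the bond order: the forming bond has come 25% of its way at the transition state (early under 40%, late over 60%), which makes it early; the place on the way, in per cent of the stretch, is a second measure. At what point of the stretch is C4-C8 half changed? C4-C8 is half changed at 48% of the stretch of the path in which the bonds change. The path has a single stage.

Then C4-C8 once more, the bond that closes the ring. 97% of the way along the stretch of the path in which the bonds change the electronic energy at B3LYP-D3(BJ)/def2-SVP in the gas phase lies 26.3 kcal/mol below the minimum at the reactant end of the path; C4-C8 measures 1.67 Å (bond order 0.95). At 97% of that stretch the path is not yet at its end: the energy there lies 17.2 kcal/mol above the minimum at the product end of the path. The calculation gives the step a reaction energy of -43.5 kcal/mol at B3LYP-D3(BJ)/def2-SVP in the gas phase, in electronic energy, between the minima at the two ends of the path. B3LYP-D3(BJ)/def2-SVP puts this step's reaction energy too high: on the same geometries ωB97M-V/def2-TZVP gives -55.3 kcal/mol.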